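`[Ni:2](<-[C:5]1N(C)C(C)=C(N1C)C)([Cl:3])[C@@H:4](C(OC)=O)[CH2:6]c1[nH]c(-c2ccc(S(=O)(=O)C)cc2)c(-c2ccc(F)cc2)c1`

Next to Ni2 sit C5, Cl3 and C4. C5 is the carbon between the nitrogens of an imidazole-type ring, and C4 carries a methyl ester, a hydrogen and C6. Further out, C6 carries H6, another hydrogen and a pyrrole ring, and that ring holds a hydrogen on its nitrogen, a fluorophenyl group and a phenyl group with a methylsulfonyl substituent. Here is the whole step: `[Ni:2](<-[C:5]1N(C)C(C)=C(N1C)C)([Cl:3])[C@@H:4](C(OC)=O)[CH2:6]c1[nH]c(-c2ccc(S(=O)(=O)C)cc2)c(-c2ccc(F)cc2)c1>>[NiH:2]<-1(<-[C:5]2N(C)C(=C(N2C)C)C)(<-[CH:4](=[CH:6]1c1[nH]c(c(-c2ccc(F)cc2)c1)-c1ccc(cc1)S(C)(=O)=O)C(OC)=O)[Cl:3]`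

In kind, the step is a beta-hydride elimination at nickel. A note on reading the picture first: An arrow shows a ligand atom that lends electrons to the metal, and arrows from neighbouring carbons stand for one side-on hold. The origin of energies and geometries is OrbMol v2, which is a neural network potential. Now I read the drawing atom by atom. The ligands of Ni2 at the start include a tetramethyl imidazolylidene carbene and chloride. By the drawing, Ni2-H6 forms, and C6-H6 breaks; C6 joins Ni2 as part of the bound alkene. The ester stays on C4 and the pyrrole stays on C6 throughout, and C5 and Cl3 stay on Ni2 throughout.

The drawing leaves several things open, and I want them written down before I look at any geometry. Does H6 already feel the metal before the step begins? How far has H6 gone over to Ni2 by the saddle point, and what does the C4-C6 link do along the way? What do the groups that stay on Ni2 do? Which groups stand opposite each other around the metal? How do the ester and the pyrrole lie about the C4-C6 double bond at the end? Which spin state do the calculations use?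

First the hydrogen. The drawing leaves it out, but at the start H6 and C6 are already held by Ni2, an agostic contact. At the start C6-H6 comes to 1.22 Å. Ni2-C6 is 2.10 Å at the start. Ni2-H6 runs from 1.65 Å through 1.45 Å in the transition state to 1.44 Å. No length is given for C6-H6 in the transition structure, where the method is less sure.

Next the carbon frame that carries the ester and the pyrrole. At the start Ni2-C4 is 1.93 Å, at the saddle point 2.00 Å. C4-C6 moves from 1.48 Å at the start to 1.41 Å in the transition state and to 1.37 Å at the end. At the end the two groups on the bound alkene stand on opposite sides of the double bond.

Then the groups that stay on the metal. Ni2-C5 runs from 1.94 Å through 1.90 Å at the saddle point to 1.86 Å. Ni2-Cl3 runs from 2.17 Å through 2.24 Å in the transition state to 2.28 Å. The angle C4-Ni2-Cl3 reads 95° at the transition state, against 98° at the start and 92° at the end. At the start C4 stands across Ni2 from C5, at the end the former H6 from Cl3; rearranged forms were left out. All three points were computed with paired spins, as a singlet.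

Last come the energies, and I keep them apart from the geometry in my notes. OrbMol v2 imitates ωB97M-V/def2-TZVPD, and a small network taught at that level on like steps corrected the electronic energies. Electronic energies contain no zero-point energy, while a hydrogen moves in this step. Energies are gas-phase electronic energy, measured from the starting form. This step has a 2.5 kcal/mol barrier. The barrier belongs to one starting conformer. The end lies 1.4 kcal/mol below the start. In one direction, forward or back, the barrier is near the error of the method.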